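`[H]/N=C(\C=O)O[C:6](=C)[N+:1]#[C-:9]`

Three atoms, C6, N1 and C9, form the ring in which the bonds change at the saddle point of this step: `[H]/N=C(\C=O)O[C:6](=C)[N+:1]#[C-:9]>>[H]/N=C(\C=O)O[C:6](=C)[C:9]#[N:1]`. In this step, as in every member of its class, a carbon-carbon bond forms and a carbon-nitrogen bond breaks; the members are steps that start from one molecule, all from a public data set and recomputed here. The sorting looks at the changing bonds and at which of them share an atom, at nothing beyond in the molecule; the members hold up to 10 non-hydrogen atoms. The reactant is one open-chain molecule. C6 carries three groups: a terminal methylene group through a carbon-carbon double bond, an oxygen atom through a single bond, and N1 through a single bond. N1 is the inner atom of an isocyano group; it bears the formal positive charge and is triply bonded to C9, the outer atom, which bears the formal negative charge and has no other neighbour. The oxygen atom on C6 links it to an imine carbon, and that carbon carries a formyl group and a doubly bonded nitrogen with one hydrogen on it. At C6, the bond C6-C9 forms and the bond C6-N1 breaks. In the product, C6 bears a cyano group through the new bond to C9, N1 is a terminal atom with C9 as its one neighbour, and neither of these two atoms carries a formal charge. One level throughout, B3LYP-D3(BJ)/def2-SVP, gas phase, geometries and harmonic frequencies included; in this class one molecule passes through the saddle point; each barrier is taken from the minimum at the reactant end of the path. No vibration is ever at rest; what all of them keep at absolute zero is the zero-point energy, and its change enters the barrier. A correction of -1.6 kcal/mol leads from this step's barrier of 40.9 kcal/mol in electronic energy to 39.3 kcal/mol with zero-point energy. Four in five of 135 counted steps of the class show a correction from -2.8 kcal/mol to -1.0 kcal/mol, median -1.7 kcal/mol; this step's correction lies inside that range. On a further step of the class take 1.7 kcal/mol off the electronic barrier and keep a margin of 1.1 kcal/mol: that held in at least four of five counted steps. Here: 40.9 kcal/mol less 1.7 kcal/mol leaves 39.2 kcal/mol, against 39.3 kcal/mol computed: 0.1 kcal/mol apart, inside the margin.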